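Question: which bonds change in this step, between which atoms, and what barrier belongs to it?

In `C[C:1](=O)[O:6]/[CH:9]=[N:5]/C1CCCC1>>C[C:1](=O)[N:5](C1CCCC1)[CH:9]=[O:6]`, the reactant has an acetyl group on O6: C1 is its carbonyl carbon, and C1 bears a methyl group and a carbonyl oxygen beside O6. O6 is also bonded to C9, a carbon with one hydrogen. C9 is joined by a double bond to N5, and N5 carries a cyclopentyl ring, bonded through one of its five carbons. The step drawn here, read from left to right, is a Mumm rearrangement.

The reacting atoms stand in a chain of four, C1, O6, C9 and N5, with C1 and N5 at its two ends. The bond O6-C1 breaks, and the new bond N5-C1 forms. In the same step, C9-O6 rises to a double bond and C9-N5 drops to a single bond. The product `C[C:1](=O)[N:5]([CH:9]=[O:6])C1CCCC1` has N5 bearing three carbon groups: the acetyl group through C1, the cyclopentyl ring, and C9. C9 is now a formyl carbon, with O6 as its carbonyl oxygen.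

Both barriers count from the reactant at its lowest located minimum, at B3LYP-D3(BJ)/def2-SVP in the gas phase, with geometries and harmonic frequencies of that level; in this class one molecule passes through the saddle point. At absolute zero the vibrations still hold energy, the zero-point energy; its change up to the saddle point corrects the electronic barrier. This step's barrier is 23.4 kcal/mol in electronic energy and 22.6 kcal/mol with zero-point energy: a correction of -0.8 kcal/mol. Four in five corrections among 155 counted steps of this class fall between -1.1 kcal/mol and -0.6 kcal/mol; the median is -0.8 kcal/mol; the step told here lies inside that range. An estimate for a further step of the class: its electronic barrier with 0.8 kcal/mol taken off, give or take 0.3 kcal/mol; at least four counted steps in five bear that out. Here: 22.6 kcal/mol with the median correction, 22.6 kcal/mol by the calculation: 0.0 kcal/mol apart, inside the margin.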